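How can one saddle point carry several barriers, and from what is each number counted?

Let us begin with the bonds in `CS(=O)(=O)[N:1]=[N+:7]=[N-:3].CS(=O)(=O)/[CH:6]=[CH:5]/C>>CS(=O)(=O)[N:1]1[N:7]=[N:3][C@@H:6](S(C)(=O)=O)[C@@H:5]1C`: N1-C5 and N3-C6 are the two that form. N1 is the nitrogen that carries a sulfonyl group, N7 is the middle atom of the chain, and N3 is its far end. On the other partner, C5 bears the methyl group and C6 bears the sulfonyl group. In the drawn product, C5-C6 drops to a single bond, and N1-N7 drops to a single bond too. The product holds a ring of five atoms. It runs from N1 through N7, N3, C6 and C5, and back to N1.

As drawn, from left to right, this step is a 1,3-dipolar cycloaddition of an azide to an alkene.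

Now to your question. A barrier is a difference between the saddle point and a chosen reference, so three things need asking. From where is the count taken? Which level supplies the energies for geometries that stay fixed? What happens to the number in a surrounding medium?

We need a convention to start with. Here the level is ωB97M-V/def2-TZVP//B3LYP-D3(BJ)/def2-SVP in the gas phase, energies are told in electronic energy and a barrier is measured from the separated molecules, save where something else is named. The calculation gives this step a barrier that comes to 16.7 kcal/mol in electronic energy above the separated molecules at ωB97M-V/def2-TZVP//B3LYP-D3(BJ)/def2-SVP in the gas phase.

Is that the sole possible zero for the count? The two partners also form a complex, and that minimum at the reactant end of the path is a starting point of its own. The same saddle point, taken from there, carries a barrier that comes to 24.6 kcal/mol in electronic energy above the complex of the two partners at ωB97M-V/def2-TZVP//B3LYP-D3(BJ)/def2-SVP in the gas phase.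

How far apart do the two zeros lie at the level used for the geometries? Counted from the complex of the two partners the barrier in electronic energy at B3LYP-D3(BJ)/def2-SVP in the gas phase is 14.0 kcal/mol higher than counted from the separated molecules. The depth of the complex is no sharp number here: in a double-zeta basis close partners borrow each other's basis functions, and that lowers both the complex and the transition state by a few kcal/mol against the separated molecules.

Next comes the second question. Hold the geometries fixed and change the method used for the energy. With the saddle point and the minima on both sides kept as optimised at B3LYP-D3(BJ)/def2-SVP, the barrier in electronic energy above the separated molecules in the gas phase comes to 7.2 kcal/mol at B3LYP-D3(BJ)/def2-SVP, 19.0 kcal/mol at B3LYP/6-31G(d), 8.0 kcal/mol at B3LYP-D3(BJ)/6-31G(d), 13.9 kcal/mol at B3LYP-D3(BJ)/def2-TZVP and 16.7 kcal/mol at ωB97M-V/def2-TZVP.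

Each of these can also be held against the level of the geometries, one at a time. From B3LYP-D3(BJ)/def2-SVP to B3LYP/6-31G(d)//B3LYP-D3(BJ)/def2-SVP the barrier, counted from the separated molecules, rises by 11.8 kcal/mol; both barriers are in electronic energy in the gas phase. Then, from B3LYP-D3(BJ)/def2-SVP to B3LYP-D3(BJ)/6-31G(d)//B3LYP-D3(BJ)/def2-SVP the barrier, counted from the separated molecules, moves by 0.8 kcal/mol: the two values count as about the same; both barriers are in electronic energy in the gas phase. Finally, from B3LYP-D3(BJ)/def2-SVP to B3LYP-D3(BJ)/def2-TZVP//B3LYP-D3(BJ)/def2-SVP the barrier, counted from the separated molecules, rises by 6.7 kcal/mol; both barriers are in electronic energy in the gas phase.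

The third question concerns the medium, and four continuum treatments are on hand. At B3LYP-D3(BJ)/def2-SVP, in electronic energy, a conductor-like polarizable continuum model of acetonitrile in place of the gas phase raises the barrier, counted from the separated molecules, by 4.7 kcal/mol, while at B3LYP-D3(BJ)/def2-SVP, in electronic energy, the SMD (solvation model based on density) continuum model of acetonitrile in place of the gas phase raises the barrier, counted from the separated molecules, by 2.9 kcal/mol. At B3LYP-D3(BJ)/def2-SVP, in electronic energy, a conductor-like polarizable continuum model of toluene in place of the gas phase raises the barrier, counted from the separated molecules, by 2.6 kcal/mol, while at B3LYP-D3(BJ)/def2-SVP, in electronic energy, the SMD (solvation model based on density) continuum model of toluene in place of the gas phase raises the barrier, counted from the separated molecules, by 1.1 kcal/mol.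

Where does the path lead once the ring has closed?

The step has a -19.1 kcal/mol reaction energy in electronic energy between the minima at the two ends of the path at B3LYP-D3(BJ)/def2-SVP in the gas phase.

It also has a -23.2 kcal/mol reaction energy in electronic energy between the minima at the two ends of the path at ωB97M-V/def2-TZVP//B3LYP-D3(BJ)/def2-SVP in the gas phase.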